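Student: What changes, bond by bond, when this imine becomes a dienamine, and what does the step come to between its two sides?

Tutor: Start with the groups that the drawing places on the reacting atoms: `C/[C:7]([CH3:8])=[CH:1]/[CH:5]=[N:9]/c1ccc(Br)cc1>>C[C:7](=[CH2:8])/[CH:1]=[CH:5]\[NH:9]c1ccc(Br)cc1`. On the left, in `CC(C)=C/C=N/c1ccc(Br)cc1`, C8 is one of two methyl groups on C7 and carries H8, and the second methyl group stands trans to C5, while N9 bears a para-bromophenyl ring and has no hydrogen. As drawn, from left to right, this step is a [1,5] sigmatropic shift of hydrogen from a methyl group, cis to the imine carbon and facing the lone pair of nitrogen, to the nitrogen of a 1-azadiene, giving a dienamine. The molecule on the left is an imine whose open chain of five atoms runs C8, C7, C1, C5, N9, with double bonds between C7 and C1 and between C5 and N9. The molecule on the right, `[CH2:8]=[C:7](C)/[CH:1]=[CH:5]\[NH:9]c1ccc(Br)cc1`, is the dienamine, with a methylene end at C8 and a secondary amine nitrogen at the other end of the same chain. The new bond on the product side is H8-N9: H8-N9 forms. The bond that is gone is H8-C8: H8-C8 breaks. Along the chain, C8-C7 rises to a double bond and C1-C5 rises to a double bond. C7-C1 drops to a single bond, and C5-N9 drops to a single bond. The new double bond between C1 and C5 is drawn with C7 and N9 cis to each other.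

Everything here is at B3LYP-D3(BJ)/def2-SVP in the gas phase, the geometries and harmonic frequencies too; in this class one molecule becomes another; both reaction energies are taken between the reactant and the product, each at its lowest located minimum, the reactant side's energy being taken off the product side's; free energies are for ideal gases at 298.15 K, each species at 1 atm. In electronic energy the reaction energy is 1.8 kcal/mol, in free energy 2.5 kcal/mol: this step's correction comes to +0.7 kcal/mol. The correction splits into +0.8 kcal/mol from zero-point energy and thermal enthalpy and -0.1 kcal/mol from the entropy term. Over 14,077 computed steps of every class in which one molecule becomes another (up to 26 non-hydrogen atoms), around a median of 0.0 kcal/mol, four in five of the corrections lie from -1.7 kcal/mol to +2.8 kcal/mol; for a step whose class is not counted, that gives: the electronic reaction energy as it stands, margin 2.8 kcal/mol. The 71 steps counted for this class have their median correction at +1.2 kcal/mol, and four in five of the corrections lie between +0.7 kcal/mol and +2.0 kcal/mol; this step's own correction lies at the lower end of that range. Knowing the class sharpens the estimate: add 1.2 kcal/mol to the electronic reaction energy of a further step to reach the one in free energy, margin 0.8 kcal/mol, that range's farthest reach from its median; it is the correction's spread that the margin measures: how accurate the reaction energy is at this level is another matter. This step by the coarser rule: 1.8 kcal/mol unchanged, against 2.5 kcal/mol from the calculation, a gap of 0.7 kcal/mol, inside that rule's margin of 2.8 kcal/mol. By the class's median, 1.8 kcal/mol plus 1.2 kcal/mol, the estimate for this step is 3.0 kcal/mol: a gap of 0.5 kcal/mol to the computed 2.5 kcal/mol, inside the class's margin of 0.8 kcal/mol; on this step the class's rule is the closer of the two.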